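What sits on the reacting atoms of the step `C[C:8](C)=[N+:1]=[N-:6].C1COC(C[C:4]#[CH:9])O1>>C[C:8]1(C)[N:1]=[N:6][CH:9]=[C:4]1CC1OCCO1`? C8 carries two methyl groups and a double bond to N1, and N1 is bonded to the terminal N6. In the alkyne, C9 carries one hydrogen. C4 carries a methylene group, and that methylene leads to a five-membered ring with two oxygen atoms. Which bonds must change? C8-C4 and N6-C9 form, and C8-N1 drops to a single bond. C4-C9 is drawn triple on the left and double on the right.

As drawn, from left to right, this step is a 1,3-dipolar cycloaddition of a diazo compound to an alkyne.

What height should one look for? The forecaster reasoned that the alkyne carried no activating group. It expected only a modest electronic match between the partners. It also expected a penalty from the methyl groups on C8 meeting the side chain on C4, and it judged that this should lift the barrier somewhat. And how much energy should the step release? The forecaster reasoned that a weak diazo linkage and a pi bond would give way to two sigma bonds. It expected a strongly favourable energy from that exchange. It also expected the quaternary carbon C8 and a ring short of full stabilisation to temper the gain.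

What does a bare number mean here? Unless the sentence names something else, read every energy as electronic energy at ωB97M-V/def2-TZVP on geometries from B3LYP-D3(BJ)/def2-SVP in the gas phase and every barrier as measured from the separated molecules. The calculation assigns the step a barrier that comes to 13.5 kcal/mol in electronic energy above the separated molecules at ωB97M-V/def2-TZVP//B3LYP-D3(BJ)/def2-SVP in the gas phase. As for the height of the climb, the blind forecast of 16.0 kcal/mol for the barrier in electronic energy above the separated molecules at ωB97M-V/def2-TZVP//B3LYP-D3(BJ)/def2-SVP in the gas phase was 2.5 kcal/mol too high.

What happens to that figure once the vibrations count? With zero-point energy included comes a barrier that comes to 14.4 kcal/mol in electronic energy with zero-point energy above the separated molecules at ωB97M-V/def2-TZVP//B3LYP-D3(BJ)/def2-SVP in the gas phase. Enthalpy brings a barrier that comes to 13.9 kcal/mol in enthalpy above the separated molecules at ωB97M-V/def2-TZVP//B3LYP-D3(BJ)/def2-SVP in the gas phase. Harmonic free energy yields a barrier that comes to 26.4 kcal/mol in free energy (harmonic, 1 atm) above the separated molecules at ωB97M-V/def2-TZVP//B3LYP-D3(BJ)/def2-SVP in the gas phase.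

Can the softest vibrations be trusted as harmonic? The treatment after Grimme gives each vibration an entropy between that of a harmonic oscillator and that of a free rotor, closer to the rotor the softer the vibration, while zero-point energy and enthalpy stay harmonic. That treatment yields a barrier that comes to 27.4 kcal/mol in free energy (low modes after Grimme, 1 atm) above the separated molecules at ωB97M-V/def2-TZVP//B3LYP-D3(BJ)/def2-SVP in the gas phase. Does the standard state matter? Taken at the other standard state, harmonic free energy brings a barrier that comes to 24.5 kcal/mol in free energy (harmonic, 1 M) above the separated molecules at ωB97M-V/def2-TZVP//B3LYP-D3(BJ)/def2-SVP in the gas phase. The Grimme treatment at that state brings a barrier that comes to 25.5 kcal/mol in free energy (low modes after Grimme, 1 M) above the separated molecules at ωB97M-V/def2-TZVP//B3LYP-D3(BJ)/def2-SVP in the gas phase.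

From where is the climb counted? The two partners can also sit in a complex, and from that minimum the calculation has a barrier that comes to 16.4 kcal/mol in electronic energy above the complex of the two partners at ωB97M-V/def2-TZVP//B3LYP-D3(BJ)/def2-SVP in the gas phase. Grimme free energy from the same complex gives a barrier that comes to 18.8 kcal/mol in free energy (low modes after Grimme, 1 M) above the complex of the two partners at ωB97M-V/def2-TZVP//B3LYP-D3(BJ)/def2-SVP in the gas phase.

How far apart do the two zeros lie for the method that made the geometries? Counted from the complex of the two partners the barrier in electronic energy at B3LYP-D3(BJ)/def2-SVP in the gas phase is 4.0 kcal/mol higher than counted from the separated molecules. One caution: in a basis of this size each partner borrows the other's basis functions once the two are close, which lowers the complex and the transition state by a few kcal/mol against the separated molecules (basis-set superposition).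

Where does the step lead? The path has a reaction energy of -57.6 kcal/mol in electronic energy between the minima at the two ends of the path at ωB97M-V/def2-TZVP//B3LYP-D3(BJ)/def2-SVP in the gas phase. The geometry method has a reaction energy of -53.0 kcal/mol in electronic energy between the minima at the two ends of the path at B3LYP-D3(BJ)/def2-SVP in the gas phase. The two sides show a reaction energy of -60.5 kcal/mol in electronic energy between the separate, relaxed molecules of the two sides at ωB97M-V/def2-TZVP//B3LYP-D3(BJ)/def2-SVP in the gas phase. The blind forecast of -44.0 kcal/mol for the reaction energy in electronic energy between the separate, relaxed molecules of the two sides at ωB97M-V/def2-TZVP//B3LYP-D3(BJ)/def2-SVP in the gas phase was 16.5 kcal/mol too high.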